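`CC(C)(C)/[CH:9]=[CH:6]/[CH2:3][S@@:5](C)=[O:4]`

A: At the transition state the reacting atoms form a ring of five atoms: C3, C6, C9, O4 and S5. The step as drawn is `CC(C)(C)/[CH:9]=[CH:6]/[CH2:3][S@@:5](C)=[O:4]>>CC(C)(C)[C@H:9]([O:4][S:5]C)[CH:6]=[CH2:3]`.

B: What has to change around that ring?

A: C9-O4 forms and C3-S5 breaks. C6-C3 rises to a double bond, while C9-C6 and S5-O4 each drop to a single bond. Outside the ring, C9 keeps its tert-butyl group and S5 keeps its methyl group. The step drawn here, read from left to right, is a [2,3]-sigmatropic rearrangement of an allylic sulfoxide or selenoxide (the Mislow-Evans type).

B: How high is the saddle point? And is that one number, or does it move with the kind of energy, the level and the medium?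

A: Start with a fixed convention: what follows is electronic energy at ωB97M-V/def2-TZVP on geometries from B3LYP-D3(BJ)/def2-SVP in the gas phase wherever nothing else is named, with each barrier counted from the reactant at its lowest located minimum. On that footing the calculation finds a 23.7 kcal/mol barrier in electronic energy above the reactant at its lowest located minimum at ωB97M-V/def2-TZVP//B3LYP-D3(BJ)/def2-SVP in the gas phase.

B: Now add the zero-point energy.

A: That brings a 22.9 kcal/mol barrier in electronic energy with zero-point energy above the reactant at its lowest located minimum at ωB97M-V/def2-TZVP//B3LYP-D3(BJ)/def2-SVP in the gas phase.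

B: Enthalpy next?

A: Enthalpy gives a 22.6 kcal/mol barrier in enthalpy above the reactant at its lowest located minimum at ωB97M-V/def2-TZVP//B3LYP-D3(BJ)/def2-SVP in the gas phase.

B: What exactly is the free energy of activation?

A: It is the climb from the starting structure to the saddle point at fixed temperature and pressure, with the thermal and entropy terms counted in. With the harmonic treatment, the calculation arrives at a 24.1 kcal/mol barrier in free energy (harmonic, 1 atm) above the reactant at its lowest located minimum at ωB97M-V/def2-TZVP//B3LYP-D3(BJ)/def2-SVP in the gas phase.

B: What about the low modes?

A: The low-mode treatment brings a 23.5 kcal/mol barrier in free energy (low modes after Grimme, 1 atm) above the reactant at its lowest located minimum at ωB97M-V/def2-TZVP//B3LYP-D3(BJ)/def2-SVP in the gas phase.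

B: And the standard state?

A: The low-mode treatment now gives a 23.5 kcal/mol barrier in free energy (low modes after Grimme, 1 M) above the reactant at its lowest located minimum at ωB97M-V/def2-TZVP//B3LYP-D3(BJ)/def2-SVP in the gas phase.

B: Keep the same geometries and change the level. What then?

A: With the saddle point and the minima on both sides kept as optimised at B3LYP-D3(BJ)/def2-SVP, the barrier in electronic energy above the reactant at its lowest located minimum in the gas phase comes to 11.1 kcal/mol at B3LYP-D3(BJ)/def2-SVP, 14.4 kcal/mol at B3LYP/6-31G(d), 19.2 kcal/mol at ωB97X-D/6-311+G(d,p) and 23.7 kcal/mol at ωB97M-V/def2-TZVP. Taken one at a time, in electronic energy in the gas phase, the change from B3LYP-D3(BJ)/def2-SVP to B3LYP/6-31G(d)//B3LYP-D3(BJ)/def2-SVP raises the barrier, counted from the reactant at its lowest located minimum, by 3.3 kcal/mol. Then, in electronic energy in the gas phase, the change from B3LYP-D3(BJ)/def2-SVP to ωB97X-D/6-311+G(d,p)//B3LYP-D3(BJ)/def2-SVP raises the barrier, counted from the reactant at its lowest located minimum, by 8.1 kcal/mol.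

B: What do the continuum solvents do?

A: Two solvents were tried. For the one, going from the gas phase to a conductor-like polarizable continuum model of acetonitrile at B3LYP-D3(BJ)/def2-SVP, in electronic energy, raises the barrier, counted from the reactant at its lowest located minimum, by 3.7 kcal/mol. For the other, going from the gas phase to a conductor-like polarizable continuum model of toluene at B3LYP-D3(BJ)/def2-SVP, in electronic energy, raises the barrier, counted from the reactant at its lowest located minimum, by 2.0 kcal/mol.

B: Where does the step lead?

A: The path shows a reaction energy in electronic energy between the minima at the two ends of the path at B3LYP-D3(BJ)/def2-SVP in the gas phase that comes to -9.7 kcal/mol. It also shows a reaction energy in electronic energy between the minima at the two ends of the path at ωB97M-V/def2-TZVP//B3LYP-D3(BJ)/def2-SVP in the gas phase that comes to -0.1 kcal/mol. In solution an allylic sulfoxide is as a rule more stable than its sulfenate, so that rearrangement usually runs slightly uphill.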